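In `[CH2:10]=[CH:3][CH2:7][O:2][c:4]1[cH:8][cH:5][cH:11]c(OC(C)=O)c1` a benzene ring carries two oxygen substituents: an acetoxy group and, on C4, the allyl ether oxygen O2. O2 is bonded to the methylene C7, which is followed by C3 and the terminal alkene carbon C10. Next to C4 in the ring stands C8, which bears a hydrogen, and beyond it come C5 and C11. The acetoxy group sits on a ring carbon outside the set of reacting atoms and is drawn unchanged on both sides.

The product `[CH2:7]=[CH:3][CH2:10][C@@H:8]1[CH:5]=[CH:11]C(OC(C)=O)=C[C:4]1=[O:2]` tells which bonds must change. C8-C10 forms and O2-C7 breaks. C4-O2 rises to a double bond, C7-C3 rises to a double bond, and C3-C10 drops to a single bond, so the allyl unit is attached through its other end. C8 becomes a saturated carbon that still holds its hydrogen, and the six-membered carbocycle is drawn as a cyclohexadienone. At the saddle point, six of the labelled atoms form a ring of chair shape; one changing bond lies outside that ring. The geometries of the saddle point and of the minima on both sides were optimised at B3LYP-D3(BJ)/def2-SVP, and every other level enters as a single point on those structures.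

Two questions remain open. How high is the barrier at each level applied to these structures? By how much does each of the other levels differ from the geometry's own?

On conventions, what follows is electronic energy at B3LYP-D3(BJ)/def2-SVP in the gas phase wherever nothing else is named, with each barrier counted from the reactant at its lowest located minimum. For the barrier itself, keeping the structures of the saddle point and of the minima on both sides as B3LYP-D3(BJ)/def2-SVP gave them, the barrier in electronic energy above the reactant at its lowest located minimum in the gas phase is 34.2 kcal/mol at B3LYP-D3(BJ)/def2-SVP, 38.6 kcal/mol at M06-2X/6-311+G(d,p), 37.3 kcal/mol at PBE0-D3(BJ)/def2-SVP and 38.7 kcal/mol at ωB97X-D/def2-TZVP.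

The reaction energies come next. The geometry's own level yields a reaction energy of 9.6 kcal/mol in electronic energy between the separate, relaxed molecules of the two sides at B3LYP-D3(BJ)/def2-SVP in the gas phase. A single point then gives a reaction energy of 8.9 kcal/mol in electronic energy between the separate, relaxed molecules of the two sides at M06-2X/6-311+G(d,p)//B3LYP-D3(BJ)/def2-SVP in the gas phase. The next level returns a reaction energy of 8.9 kcal/mol in electronic energy between the separate, relaxed molecules of the two sides at PBE0-D3(BJ)/def2-SVP//B3LYP-D3(BJ)/def2-SVP in the gas phase. The remaining one has a reaction energy of 7.2 kcal/mol in electronic energy between the separate, relaxed molecules of the two sides at ωB97X-D/def2-TZVP//B3LYP-D3(BJ)/def2-SVP in the gas phase.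

Now the shifts of the barrier, in the same order of levels. In electronic energy in the gas phase, the change from B3LYP-D3(BJ)/def2-SVP to M06-2X/6-311+G(d,p)//B3LYP-D3(BJ)/def2-SVP raises the barrier, counted from the reactant at its lowest located minimum, by 4.4 kcal/mol. In electronic energy in the gas phase, the change from B3LYP-D3(BJ)/def2-SVP to PBE0-D3(BJ)/def2-SVP//B3LYP-D3(BJ)/def2-SVP raises the barrier, counted from the reactant at its lowest located minimum, by 3.1 kcal/mol. In electronic energy in the gas phase, the change from B3LYP-D3(BJ)/def2-SVP to ωB97X-D/def2-TZVP//B3LYP-D3(BJ)/def2-SVP raises the barrier, counted from the reactant at its lowest located minimum, by 4.4 kcal/mol.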